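Look at what sits on the reacting atoms in `Fc1ccccc1[C:6]#[N+:4][S-:9].CC(C)(C)[C:2]#[CH:8]>>CC(C)(C)[c:2]1[c:6](-c2ccccc2F)[n:4][s:9][cH:8]1`. C6 carries the fluorophenyl ring and is triply bonded to N4, which bears the formal plus charge. N4 is bonded to S9, which bears the formal minus charge. The fluorine stands on the ring carbon next to the one bonded to C6. On the other partner, C2 carries the tert-butyl group, C8 carries a single hydrogen, and a triple bond joins C2 and C8.

As drawn, from left to right, this step is a 1,3-dipolar cycloaddition of a nitrile sulfide to an alkyne.

Two bonds form, C6-C2 and S9-C8. The new ring on the right has five atoms.

What should this cost? The forecaster reasoned that the nitrogen-sulfur pi bonding of the dipole is weak. It reasoned that the soft, polarizable sulfur should let the dipole bend easily toward the transition state, which should keep the barrier down. The forecaster judged the alkyne only modestly activated. The tert-butyl group and the fluorophenyl ring would come close in the transition state, and that should add to the barrier. As for the overall energy, the forecaster thought the weak pi bond a cheap thing to give up. The closing ring should add stabilization of its own, so the step should run strongly downhill. The forecaster expected the contact between the tert-butyl group and the twisted aryl ring to take back some of that gain.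

Before we write any energy on the board, we fix our convention: unless something else is named, an energy here is an electronic energy at ωB97M-V/def2-TZVP on geometries from B3LYP-D3(BJ)/def2-SVP in the gas phase, and a barrier is counted from the separated molecules. For this saddle point we write a barrier in electronic energy above the separated molecules at ωB97M-V/def2-TZVP//B3LYP-D3(BJ)/def2-SVP in the gas phase that comes to 15.6 kcal/mol.

The blind forecast of 12.0 kcal/mol for the barrier in electronic energy above the separated molecules at ωB97M-V/def2-TZVP//B3LYP-D3(BJ)/def2-SVP in the gas phase was 3.6 kcal/mol too low.

Now we walk through the kinds of energy for the same saddle point. With the zero-point term on board, we have a barrier in electronic energy with zero-point energy above the separated molecules at ωB97M-V/def2-TZVP//B3LYP-D3(BJ)/def2-SVP in the gas phase that comes to 16.2 kcal/mol. Enthalpy brings us to a barrier in enthalpy above the separated molecules at ωB97M-V/def2-TZVP//B3LYP-D3(BJ)/def2-SVP in the gas phase that comes to 16.0 kcal/mol.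

The free energy of activation is the difference in Gibbs energy between the transition state and the reactants in their standard state.

Our free-energy column opens with a barrier in free energy (harmonic, 1 atm) above the separated molecules at ωB97M-V/def2-TZVP//B3LYP-D3(BJ)/def2-SVP in the gas phase that comes to 28.4 kcal/mol. Its entry with the low modes treated apart is a barrier in free energy (low modes after Grimme, 1 atm) above the separated molecules at ωB97M-V/def2-TZVP//B3LYP-D3(BJ)/def2-SVP in the gas phase that comes to 29.4 kcal/mol. Changing the standard state, we write a barrier in free energy (harmonic, 1 M) above the separated molecules at ωB97M-V/def2-TZVP//B3LYP-D3(BJ)/def2-SVP in the gas phase that comes to 26.5 kcal/mol and a barrier in free energy (low modes after Grimme, 1 M) above the separated molecules at ωB97M-V/def2-TZVP//B3LYP-D3(BJ)/def2-SVP in the gas phase that comes to 27.5 kcal/mol.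

Now we move the zero from the separated molecules to the complex that the two partners form. Here the saddle point shows a barrier in electronic energy above the complex of the two partners at ωB97M-V/def2-TZVP//B3LYP-D3(BJ)/def2-SVP in the gas phase that comes to 22.2 kcal/mol. The low-mode column gives a barrier in free energy (low modes after Grimme, 1 atm) above the complex of the two partners at ωB97M-V/def2-TZVP//B3LYP-D3(BJ)/def2-SVP in the gas phase that comes to 23.3 kcal/mol.

We add one more line on the gap between the two zeros. Counted from the complex of the two partners the barrier in electronic energy at B3LYP-D3(BJ)/def2-SVP in the gas phase is 8.1 kcal/mol higher than counted from the separated molecules. One caution: in a basis of this size each partner borrows the other's basis functions once the two are close, which lowers the complex and the transition state by a few kcal/mol against the separated molecules (basis-set superposition).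

Now we turn to where the step leads. The path shows a reaction energy of -66.8 kcal/mol in electronic energy between the minima at the two ends of the path at B3LYP-D3(BJ)/def2-SVP in the gas phase. We also write a reaction energy of -76.4 kcal/mol in electronic energy between the minima at the two ends of the path at ωB97M-V/def2-TZVP//B3LYP-D3(BJ)/def2-SVP in the gas phase. The two sides show a reaction energy of -82.9 kcal/mol in electronic energy between the separate, relaxed molecules of the two sides at ωB97M-V/def2-TZVP//B3LYP-D3(BJ)/def2-SVP in the gas phase.

The blind forecast of -60.0 kcal/mol for the reaction energy in electronic energy between the separate, relaxed molecules of the two sides at ωB97M-V/def2-TZVP//B3LYP-D3(BJ)/def2-SVP in the gas phase was 22.9 kcal/mol too high.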